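Student: Which bonds change when this nitrone meets this imine, and how high is the barrier?

Tutor: Let us begin with the groups drawn on the reacting atoms of `C/[CH:1]=[N+:9](/C)[O-:6].N#CC[N:7]=[CH2:4]>>C[C@H:1]1[N:9](C)[O:6][CH2:4][N:7]1CC#N`. The step drawn here, read from left to right, is a 1,3-dipolar cycloaddition of a nitrone to an imine.

The nitrone carries a methyl group and a hydrogen on C1, and a second methyl group on N9. C1 is joined to N9 by a double bond. N9 bears the formal positive charge, and O6, bonded to N9 alone, bears the formal negative charge. The reacting chain of the nitrone therefore runs through three atoms, C1, N9 and O6, with a carbon at one end and an oxygen at the other.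

The imine brings two reacting atoms, C4 and N7, joined by a double bond. C4 is a methylene end with two hydrogens and no other substituent. N7 bears a cyanomethyl group, a methylene carbon that carries the cyano group. That cyano group lies outside the reacting atoms, and its triple bond is drawn the same on both sides of the arrow.

Now pair the ends. Two bonds form: C1-N7 joins the carbon end of the nitrone to the nitrogen of the imine, and O6-C4 joins the oxygen end to the methylene end. C1-N9 drops to a single bond, and N7-C4 drops to a single bond. At the saddle point the reacting atoms form a ring of five atoms, and the arrangement there is exo.

The product holds a new five-membered ring with no formal charges. C1 now bears its methyl group, its hydrogen and two ring nitrogens, and it is drawn as a stereocentre.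

Both barriers are electronic energies in the gas phase, counted from the separated molecules, on geometries from B3LYP-D3(BJ)/def2-SVP. -8.2 kcal/mol: by so much this step's barrier moves from B3LYP/def2-SVP, 17.4 kcal/mol, to B3LYP-D3(BJ)/def2-SVP, 9.2 kcal/mol. Over 56 steps of the class, computed alike, that change has a median of -8.0 kcal/mol; its middle eight tenths run from -9.1 kcal/mol to -6.7 kcal/mol: this step lies inside that span. The barrier at B3LYP/def2-SVP with the class's median added came within 1.3 kcal/mol of the barrier at B3LYP-D3(BJ)/def2-SVP in eight of ten or more of these steps: allow for as much on a next step of the class. On this step itself 17.4 kcal/mol with the median added gives 9.4 kcal/mol, 0.2 kcal/mol from the 9.2 kcal/mol at B3LYP-D3(BJ)/def2-SVP: within that allowance; with nothing added the two barriers lie 8.2 kcal/mol apart; this step is one of the 56 steps counted.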